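The chloro member: `Cl[C:5]#[N+:7][O-:9].CS(=O)(=O)[C:6]#[N:1]>>CS(=O)(=O)[c:6]1[o:9][n:7][c:5](Cl)[n:1]1`. The bromo member: `Br[C:5]#[N+:7][O-:9].CS(=O)(=O)[C:6]#[N:1]>>CS(=O)(=O)[c:6]1[o:9][n:7][c:5](Br)[n:1]1`.

The two reactions drawn here belong to one class: read from left to right, each is a 1,3-dipolar cycloaddition of a nitrile oxide to a cyano group.

What stays the same in both reactions is the partner of the nitrile oxide: a cyano group, with C6 triple-bonded to N1, whose carbon C6 carries a methylsulfonyl group through sulfur. The nitrile oxide is a chain of C5, N7 and O9, with C5 triple-bonded to N7, a formal positive charge on N7 and a formal negative charge on O9. Two new bonds form in each reaction: C5-N1 joins the carbon end of the nitrile oxide to the nitrogen of the cyano group, and O9-C6 joins its oxygen end to the cyano carbon. C5-N7 and N1-C6, each drawn triple in the reactants, stand as ring bonds in the products, and every pair of atoms bonded in the reactants stays bonded. The one group that is changed sits on C5: chlorine in the chloro member, bromine in the bromo member. C5 is itself a reacting atom, one end of the new bond C5-N1, so the halogen stands directly on an atom that takes up a bond. Each product is a five-membered ring of O9, N7, C5, N1 and C6, with the methylsulfonyl group on C6 and the halogen on C5.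

The level B3LYP-D3(BJ)/def2-SVP and the gas phase apply to every barrier here; the two barriers have the same kind of zero: the separated molecules; both kinds of energy rest on the geometries computed at B3LYP-D3(BJ)/def2-SVP, and the harmonic frequencies are computed there too; a gap is called only where it is larger than 1.0 kcal/mol; for the free energies every molecule counts as an ideal gas at 1 atm and 298.15 K; at the saddle point the two molecules move as one: of two molecules' translation and rotation only one molecule's is left, and the free energy counts that loss where the electronic energy does not.

The chloro member comes to a barrier of 2.7 kcal/mol in electronic energy, the bromo member to one of 4.5 kcal/mol: the two lie 1.8 kcal/mol apart, and the chloro member has the lower barrier.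

The chloro member's barrier stands at 16.0 kcal/mol and the bromo member's at 16.7 kcal/mol in free energy: the two lie 0.7 kcal/mol apart, too close to call.

Between electronic energy and free energy the two barriers move by +13.3 kcal/mol (the chloro member) and +12.2 kcal/mol (the bromo member): the gap (the bromo member's barrier less the chloro member's) goes from +1.8 kcal/mol to +0.7 kcal/mol and so moves by 1.1 kcal/mol.

Among 60 counted pairs that 45 reactions of the class form, the same change of the kind of energy moves a barrier by 12.4 kcal/mol in the median and a pair's gap by 0.7 kcal/mol, sizes without sign; eight of ten gaps move by 1.2 kcal/mol or less; counted over the 44 pairs whose gap is called in electronic energy: the same order in free energy in 36, the other order in none, too close to call in 8; this pair is one of those counted.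

With a further pair of the class in view, take the gap in electronic energy as the estimate of the gap in free energy, usually to within 1.2 kcal/mol; a barrier by itself moves by 12.4 kcal/mol in the median, at least twice as far as a gap (0.7 kcal/mol); none of these numbers says how accurate the harmonic treatment is.

With 1.1 kcal/mol, the move of this pair's gap lies within the allowance of 1.2 kcal/mol; and the order that is called in electronic energy cannot be called in free energy.

How often such an estimate holds was counted on some computed cases of the class; for further cases it may hold less often.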